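`CCC[C:7](=[CH2:3])[CH2:9][O:1][C:2](OC)=[S:8]`

The ring in which the bonds change runs through six atoms, O1, C2, S8, C3, C7 and C9, in the reaction `CCC[C:7](=[CH2:3])[CH2:9][O:1][C:2](OC)=[S:8]>>CCC[C:7]([CH2:3][S:8][C:2](OC)=[O:1])=[CH2:9]`. On the left, O1 links C9 to C2, S8 is doubly bonded to C2, and C7 carries a double bond to the terminal carbon C3. On the right, S8 links C3 to C2, O1 is doubly bonded to C2, and C7 carries a double bond to C9. A propyl chain on C7 and a methoxy group on C2 stand outside the ring. As drawn, from left to right, this step is a [3,3] rearrangement of an O-allylic thiono compound to the S-allylic thiolo compound, drawn as one step. Read from the drawing, S8-C3 forms and O1-C9 breaks in this one step, while C2-O1 rises to a double bond, C9-C7 rises to a double bond, S8-C2 drops to a single bond and C7-C3 drops to a single bond. At the saddle point, the six atoms of the ring form a chair.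

How high is that saddle point? And how far apart do the quoted heights stand when the kind of energy, the level of theory or the medium changes? Any answer needs a convention: unless something else is named, an energy here is an electronic energy at ωB97M-V/def2-TZVP on geometries from B3LYP-D3(BJ)/def2-SVP in the gas phase and a barrier is counted from the reactant at its lowest located minimum. On that footing, the step has a barrier of 32.4 kcal/mol in electronic energy above the reactant at its lowest located minimum at ωB97M-V/def2-TZVP//B3LYP-D3(BJ)/def2-SVP in the gas phase.

Now the kind of energy. Zero-point energy is the vibrational energy that every structure retains even in its vibrational ground state. With that term, the step has a barrier of 30.7 kcal/mol in electronic energy with zero-point energy above the reactant at its lowest located minimum at ωB97M-V/def2-TZVP//B3LYP-D3(BJ)/def2-SVP in the gas phase. Enthalpy comes next, with a barrier of 30.5 kcal/mol in enthalpy above the reactant at its lowest located minimum at ωB97M-V/def2-TZVP//B3LYP-D3(BJ)/def2-SVP in the gas phase. Free energy then appears as a barrier of 31.4 kcal/mol in free energy (harmonic, 1 atm) above the reactant at its lowest located minimum at ωB97M-V/def2-TZVP//B3LYP-D3(BJ)/def2-SVP in the gas phase. The treatment of the low modes is the next choice, and it yields a barrier of 31.2 kcal/mol in free energy (low modes after Grimme, 1 atm) above the reactant at its lowest located minimum at ωB97M-V/def2-TZVP//B3LYP-D3(BJ)/def2-SVP in the gas phase. For the other standard state, the two treatments stand at a barrier of 31.4 kcal/mol in free energy (harmonic, 1 M) above the reactant at its lowest located minimum at ωB97M-V/def2-TZVP//B3LYP-D3(BJ)/def2-SVP in the gas phase and a barrier of 31.2 kcal/mol in free energy (low modes after Grimme, 1 M) above the reactant at its lowest located minimum at ωB97M-V/def2-TZVP//B3LYP-D3(BJ)/def2-SVP in the gas phase.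

What happens when the method changes and the structures stay? Level after level on the same structures (the saddle point and the minima on both sides, from B3LYP-D3(BJ)/def2-SVP), the barrier in electronic energy above the reactant at its lowest located minimum in the gas phase reads 26.9 kcal/mol at B3LYP-D3(BJ)/def2-SVP, 25.9 kcal/mol at B3LYP-D3(BJ)/6-31G(d), 25.5 kcal/mol at B3LYP-D3(BJ)/def2-TZVP, 31.5 kcal/mol at ωB97X-D/6-311+G(d,p) and 32.4 kcal/mol at ωB97M-V/def2-TZVP. Two of those changes can also be stated as shifts. In electronic energy in the gas phase, the change from B3LYP-D3(BJ)/def2-SVP to B3LYP-D3(BJ)/def2-TZVP//B3LYP-D3(BJ)/def2-SVP lowers the barrier, counted from the reactant at its lowest located minimum, by 1.4 kcal/mol. In electronic energy in the gas phase, the change from B3LYP-D3(BJ)/def2-SVP to ωB97X-D/6-311+G(d,p)//B3LYP-D3(BJ)/def2-SVP raises the barrier, counted from the reactant at its lowest located minimum, by 4.6 kcal/mol.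

The continuum media come last. Going from the gas phase to a conductor-like polarizable continuum model of acetonitrile at B3LYP-D3(BJ)/def2-SVP, in electronic energy, lowers the barrier, counted from the reactant at its lowest located minimum, by 2.2 kcal/mol. Going from the gas phase to the SMD (solvation model based on density) continuum model of acetonitrile at B3LYP-D3(BJ)/def2-SVP, in electronic energy, lowers the barrier, counted from the reactant at its lowest located minimum, by 2.0 kcal/mol. Going from the gas phase to a conductor-like polarizable continuum model of toluene at B3LYP-D3(BJ)/def2-SVP, in electronic energy, lowers the barrier, counted from the reactant at its lowest located minimum, by 1.2 kcal/mol. Going from the gas phase to the SMD (solvation model based on density) continuum model of toluene at B3LYP-D3(BJ)/def2-SVP, in electronic energy, moves the barrier, counted from the reactant at its lowest located minimum, by 1.0 kcal/mol: the two values count as about the same.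

The step leads to the thiolo compound `C=C(CCC)CSC(=O)OC`. The path ends with a reaction energy of -15.0 kcal/mol in electronic energy between the minima at the two ends of the path at ωB97M-V/def2-TZVP//B3LYP-D3(BJ)/def2-SVP in the gas phase. It also shows a reaction energy of -14.1 kcal/mol in electronic energy between the minima at the two ends of the path at B3LYP-D3(BJ)/def2-SVP in the gas phase.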